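Student: How high is the barrier when the three-membered ring of `C1=N[C@H]2C[C@H]2CO1` opens and a hydrogen shifts, and what does the transition state look like?

Tutor: Let me start where a forecaster started who had only the drawings and no numbers. On seeing the structures, the forecaster thought of a ring opening and a shift of hydrogen between neighbouring carbons happening in one motion. The forecaster pictured the hydrogen passing through a bridged arrangement of three centres. It reasoned that cutting a carbon-carbon bond and moving a hydrogen in the same motion should be costly. The forecaster argued that the electron pair of the cut bond would end up as a formal carbanion, and that this should add to the cost. It thought that the neighbouring nitrogen and the ring oxygen could spread some of the charge, but it still expected a demanding climb. The forecaster judged that the charged product would lie high in energy, so it expected a transition state that looks like the product. From that it inferred that the hydrogen should already be past the midpoint of its journey, and it guessed its two distances to carbon on that basis.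

Now read the drawings yourself. With labels the reactant is `C1=[N:8][C@@H:7]2[C@H](CO1)[CH2:9]2`. C7 carries the hydrogen H7, is bonded to the nitrogen N8, and belongs to the three-membered ring, as does the methylene carbon C9. In the product, `C1=[N+:8]=[C-:7][C@@H]([CH3:9])CO1`, C9 has become a methyl group, C7 is drawn with a negative formal charge and N8 with a positive one. Three bonds have to change for this. C9-C7 breaks. C7-H7 breaks. C9-H7 forms. The three reacting atoms C7, C9 and H7 make up a ring of three atoms at the transition state.

Where does the hydrogen sit at the saddle point? In the reactant the calculation gives a C7-H7 distance of 1.09 Å at the reactant end of the path and a C9-C7 distance of 1.52 Å. At the top of the path it finds lengths of 1.24 Å for C9-H7 and 1.43 Å for C7-H7 and 1.90 Å for C9-C7 at the transition state. For reference, the finished methyl bond shows a C9-H7 distance of 1.10 Å at the product end of the path.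

How far have the bonds changed? A word on the measures is needed here: the bond orders are of Wiberg's kind, in the IAO basis and the charges are IAO charges, at B3LYP-D3(BJ)/def2-SVP. By that count the calculation finds that the three forming and breaking bonds have made 58% of their change in bond order on average at the transition state. As for the course of events, along the path the bonds change in one stage. The bond to nitrogen is worth a look too, and the calculation gives a bond order of 1.19 for N8-C7 at the transition state.

Now the energy, with its convention stated once: unless something else is named, an energy here is an electronic energy at M06-2X/def2-TZVP on geometries from B3LYP-D3(BJ)/def2-SVP in the gas phase, and a barrier is counted from the minimum at the reactant end of the path. The calculation gives a 71.6 kcal/mol barrier in electronic energy above the minimum at the reactant end of the path at M06-2X/def2-TZVP//B3LYP-D3(BJ)/def2-SVP in the gas phase. For the step from end to end it gives a reaction energy of 51.5 kcal/mol in electronic energy between the minima at the two ends of the path at M06-2X/def2-TZVP//B3LYP-D3(BJ)/def2-SVP in the gas phase.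

That leaves the guesses, one at a time. On the height of the climb, the blind forecast of 50.0 kcal/mol for the barrier in electronic energy above the minimum at the reactant end of the path at M06-2X/def2-TZVP//B3LYP-D3(BJ)/def2-SVP in the gas phase came out 21.6 kcal/mol too low. On the place of the saddle point along the path, the blind forecast that the transition state would be late does not hold: the saddle point is central. On the new bond to hydrogen, the blind forecast of 1.35 Å for C9-H7 at the transition state came out 0.11 Å too long, which counts as a hit. On the old bond to hydrogen, the forecast of 1.40 Å for C7-H7 came out 0.03 Å too short, which counts as a hit.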